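`CO[C:7]1=[CH:2][CH:8]=[CH:5][C@@H:1]1[SiH3:6]>>CO[C:7]1([SiH3:6])[CH:2]=[CH:8][CH:5]=[CH:1]1`

`N#CC[C:7]1=[CH:2][CH:8]=[CH:5][C@H:1]1[SiH3:6]>>N#CC[C:7]1([SiH3:6])[CH:2]=[CH:8][CH:5]=[CH:1]1`

The pair shown is made of two reactions of a single class: from left to right as drawn, a [1,5]-sigmatropic shift of a silyl group around a cyclopentadiene ring each time.

The single change between the two structures: the methoxy member has a methoxy group on C7, and the cyanomethyl member has a cyanomethyl group on that carbon. For both members, the left-hand side is a cyclopentadiene ring with the silyl group, Si6, on C1 and the varied group on C7. The right-hand side is a cyclopentadiene ring again, with Si6 and the varied group both on C7. The right-hand side has the new Si6-C7 bond, and the Si6-C1 bond is gone from it. In the ring, C1-C5 and C2-C8 each rise to a double bond, and C7-C2 and C8-C5 each drop to a single bond. The varied group stands directly on an atom whose bonds change, on both sides. On the left-hand side C7 is next to C1, the carbon holding Si6; on the right-hand side C7 holds Si6 itself.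

Two reaction energies within 1.0 kcal/mol of each other are too close to call; otherwise the more negative one is named as the lower; the structures of reactants and products were optimised once, in the gas phase, and both media use them; the four reaction energies are electronic energies, computed at B3LYP-D3(BJ)/def2-SVP; both reaction energies are defined alike: the difference between the reactant and the product, each at its lowest located minimum, with the left-hand side subtracted.

In the gas phase the methoxy member shows a reaction energy of 14.8 kcal/mol, the cyanomethyl member one of 3.5 kcal/mol; the cyanomethyl member's reaction energy is the lower of the two, by 11.3 kcal/mol.

Taken in a conductor-like polarizable continuum model of toluene, the reaction energy is 14.8 kcal/mol in the methoxy member's case and 3.6 kcal/mol in the cyanomethyl member's; the difference comes to 11.2 kcal/mol, and the lower value belongs to the cyanomethyl member.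

Run the cyanomethyl member's reaction forwards and the methoxy member's backwards, on paper: the energy of that exchange is the cyanomethyl member's reaction energy less the methoxy member's.

The shifts from the gas phase to the conductor-like model of toluene are 0.0 kcal/mol (the methoxy member) and +0.1 kcal/mol (the cyanomethyl member); with its sign, the difference is -11.3 kcal/mol before and -11.2 kcal/mol after the change, 0.1 kcal/mol apart.

For 127 pairs from 106 reactions of the class, a reaction energy shifts by 0.1 kcal/mol in the median, a difference by 0.2 kcal/mol (sizes only); eight in ten differences change by 0.3 kcal/mol at most; for the 108 pairs that can be ranked in the gas phase, the ranking in the conductor-like model of toluene is the same in 105, reversed in none and too close to call in 3; this pair is part of that count.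

In the case of one more pair from this class, take the difference as it stands in the gas phase and use that value in the conductor-like model of toluene: eight pairs out of ten stay within 0.3 kcal/mol; the ranking is kept in 105 of 108 ranked pairs; here the difference is no steadier than a single reaction energy, whose median shift is 0.1 kcal/mol against 0.2 kcal/mol; the 0.3 kcal/mol reflects how the differences scatter, not how accurate the continuum model is.

This pair: a change of 0.1 kcal/mol in the difference, within the 0.3 kcal/mol that covers eight pairs in ten; the ranking is the same both times: the cyanomethyl member lies lower in the gas phase and in the conductor-like model of toluene.

How often such an estimate holds was counted on some computed cases of the class; for further cases it may hold less often.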